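As drawn, the reaction is `C[S:5]Cc1ccoc1.C[S+:2](C)[CH3:4]>>C[S@+:5](Cc1ccoc1)[CH3:4].C[S:2]C`. Start with what sits on the sulfur atoms. S5 carries a methyl group and a methylene that leads to a furan ring, and it has no charge. The ring has five atoms, one of them oxygen. S2 carries three methyl groups and the positive charge, and C4 is one of those three methyls. As drawn, from left to right, this step is a bimolecular transfer of an alkyl group from an onium salt to a sulfide. Partner A is `C[S:5]Cc1ccoc1`, which bears S5, and partner B is `C[S+:2](C)[CH3:4]`, which bears S2 and C4.

Two bonds change: S5-C4 forms and C4-S2 breaks. On the right-hand side S5 holds the positive charge, with its methyl group, its methylene and C4 attached, while S2 is left neutral with two methyl groups.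

From the structures one would expect two closely matched sulfur partners. The forecaster reasoned that the ring oxygen should make the furan withdraw weakly through the methylene, so S5 would be a slightly poorer donor than the sulfur that departs. One would then expect an exchange a little uphill, with the transition state nudged toward the product side. The forecaster expected C4-S2 to be marginally longer than S5-C4 at the transition state. It reasoned that C4-S2 should also be the bond further along its way. The forecaster reasoned that a polar medium should stabilise the localized reactant cation better than the spread-out transition state, and that losing translational freedom as two molecules combine should push the free-energy barrier up.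

Now for the optimised transition state. The three atoms in the middle of it form an angle S5-C4-S2 of 178° at the transition state. The structure has lengths of 2.36 Å for S5-C4 and 2.38 Å for C4-S2 at the transition state. For comparison, the two ends of the path have C4-S2 at 1.81 Å at the reactant end of the path and S5-C4 at 1.81 Å at the product end of the path. The blind forecast of 2.33 Å for S5-C4 at the transition state was 0.03 Å too short, which counts as a hit. Turning to the breaking bond, the forecast of 2.37 Å for C4-S2 was 0.01 Å too short, which counts as a hit.

Distances tell only part of the story, so bond orders come next. By bond order is meant the Wiberg bond order in the IAO basis, by charge the IAO charge, at B3LYP-D3(BJ)/ma-def2-SVP (with p functions on hydrogen). In those terms, S5-C4 has made 46% of its change in bond order at the transition state, and C4-S2 has made 54% of its change in bond order. On average the two forming and breaking bonds stand at 50% of their change in bond order, and this is a central transition state. As to the balance between the two bonds, the blind forecast that C4-S2 would be further along than S5-C4 at the transition state has the numbers leaning in its favour: they put C4-S2 ahead, though not by enough on every measure for a firm call. Along the reaction coordinate, the path has a single stage.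

Which partner gives up electrons on the way to this point? Partner A has given up 0.39 e of charge at the transition state, and partner B has taken up 0.39 e of charge at the transition state. And how do the frontier orbitals of the two sides compare? The gap from the HOMO of partner A to the LUMO of partner B at B3LYP-D3(BJ)/ma-def2-SVP (with p functions on hydrogen), 6.1 eV, is smaller than the gap from the HOMO of partner B to the LUMO of partner A at B3LYP-D3(BJ)/ma-def2-SVP (with p functions on hydrogen), 9.1 eV.

How high is the climb? Barriers are counted from the separated molecules; unless something else is named they are given in free energy (harmonic, 1 M), in a conductor-like polarizable continuum model of acetonitrile, at ωB97M-V/def2-TZVP//B3LYP-D3(BJ)/ma-def2-SVP (with p functions on hydrogen); the geometries were optimised in that medium too. The calculation puts this step at a barrier in free energy (harmonic, 1 M) above the separated molecules at ωB97M-V/def2-TZVP//B3LYP-D3(BJ)/ma-def2-SVP (with p functions on hydrogen) in a conductor-like polarizable continuum model of acetonitrile that comes to 33.2 kcal/mol. The blind forecast of 24.0 kcal/mol for the barrier in free energy (harmonic, 1 M) above the separated molecules at ωB97M-V/def2-TZVP//B3LYP-D3(BJ)/ma-def2-SVP (with p functions on hydrogen) in a conductor-like polarizable continuum model of acetonitrile was 9.2 kcal/mol too low.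

What does it cost to bend each partner into shape? The electronic distortion energy of partner A at B3LYP-D3(BJ)/ma-def2-SVP (with p functions on hydrogen) in a conductor-like polarizable continuum model of acetonitrile, 0.2 kcal/mol, is smaller than that of partner B, 31.2 kcal/mol. Set against that comes an electronic interaction energy of -13.0 kcal/mol between the two distorted partners at the transition state at B3LYP-D3(BJ)/ma-def2-SVP (with p functions on hydrogen) in a conductor-like polarizable continuum model of acetonitrile.

Where does the step end? The two sides are separated by a reaction energy in free energy (harmonic, 1 M) between the separate, relaxed molecules of the two sides at ωB97M-V/def2-TZVP//B3LYP-D3(BJ)/ma-def2-SVP (with p functions on hydrogen) in a conductor-like polarizable continuum model of acetonitrile that comes to 1.6 kcal/mol.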